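Both reactions join the same small dipole, `[CH2:6]=[O+:5][O-:2]`, to a six-membered ring ketone, and the structures as drawn differ at one atom. In `O=C1CCC[CH:8]=[C:3]1Cl` a chlorine sits on C3, the alkene carbon bonded to the ketone carbon, and in `C[C:3]1=[CH:8]CCCC1=O` a methyl group sits on that same atom. C8, the other alkene carbon, carries a hydrogen. C6-C3 and O2-C8 are the new bonds, while C6-O5 drops to a single bond and C3-C8 drops to a single bond. The varied group stands directly on an atom that gains a bond. Both members pass through an exo transition state.

From the structures one would expect the terminal oxygen O2 to attack C8 as a nucleophile, with negative charge gathering on C3. The forecaster reasoned that chlorine on C3 would stabilise this charge and lower the empty orbital of the enone. It expected methyl on C3 to do the opposite. The forecaster concluded that the chloro member would have the lower barrier, and it guessed a definite size for the gap.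

Unless something else is named, an energy here is an electronic energy at ωB97M-V/def2-TZVP on geometries from B3LYP-D3(BJ)/def2-SVP in the gas phase, and a barrier is counted from the separated molecules. The blind forecast that the chloro member would have the lower barrier holds: the barrier in electronic energy above the separated molecules at ωB97M-V/def2-TZVP//B3LYP-D3(BJ)/def2-SVP in the gas phase for the methyl member, -4.2 kcal/mol, is higher than that for the chloro member, -5.4 kcal/mol. On the size of the gap, the blind forecast of 2.0 kcal/mol for the gap by which the chloro member would lie below the other, both barriers taken in electronic energy above the separated molecules at ωB97M-V/def2-TZVP//B3LYP-D3(BJ)/def2-SVP in the gas phase, came out 0.8 kcal/mol too large, which counts as a hit. With chlorine in place of methyl on C3, the barrier in electronic energy above the separated molecules at ωB97M-V/def2-TZVP//B3LYP-D3(BJ)/def2-SVP in the gas phase of the chloro member lies 1.2 kcal/mol below that of the methyl member.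

The varied group stands on C3, the atom that bonds to C6, and in the calculation C6-C3 at the transition state of the methyl member, 2.44 Å, is shorter than that bond at the transition state of the chloro member, 2.48 Å. At the opposite end of the dipole, O2 bonds to C8, and O2-C8 at the transition state of the methyl member, 2.38 Å, is longer than that bond at the transition state of the chloro member, 2.25 Å.

Bond orders are Wiberg bond orders in the IAO basis, at B3LYP-D3(BJ)/def2-SVP. How far the forming bonds have come at the saddle point is the next question, and the mean share of their change in bond order that the two forming bonds have made at the transition state of the methyl member, 17%, and that at the transition state of the chloro member, 21%, are about the same. At the transition state of the methyl member, C6-C3 and O2-C8 are about equally far along. How evenly the two bonds change is a separate question, and the synchronicity at the transition state of the chloro member, 0.89, is smaller than that at the transition state of the methyl member, 0.99. Across the pair, the transition state is early in both members.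

The chloro member ends at `O=C1CCC[C@@H]2OOC[C@]12Cl` and the methyl member at `C[C@]12COO[C@H]1CCCC2=O`. For this end of the step, the reaction energy in electronic energy between the separate, relaxed molecules of the two sides at ωB97M-V/def2-TZVP//B3LYP-D3(BJ)/def2-SVP in the gas phase for the chloro member, -68.0 kcal/mol, is lower than that for the methyl member, -66.5 kcal/mol. The barrier in electronic energy above the separated molecules at B3LYP-D3(BJ)/def2-SVP in the gas phase for the methyl member, -7.7 kcal/mol, and that for the chloro member, -8.6 kcal/mol, are about the same.

Does a bond distance at the transition state go along with the barrier here?

In this pair the lower barrier in electronic energy above the separated molecules at ωB97M-V/def2-TZVP//B3LYP-D3(BJ)/def2-SVP in the gas phase goes with the shorter O2-C8 distance at the transition state.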